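`COC(OC)[CH2:7][C:4](=O)[CH:1]=[N+:5]=[N-:6]`

C7-C1 has to form, and C7-C4 and C1-N5 have to break, in `COC(OC)[CH2:7][C:4](=O)[CH:1]=[N+:5]=[N-:6]>>COC(OC)[CH2:7][CH:1]=[C:4]=O.[N:5]#[N:6]`.

The step drawn here, read from left to right, is a Wolff rearrangement.

What is the reactant? The molecule `COC([CH2:7][C:4](=O)[CH:1]=[N+:5]=[N-:6])OC` is a diazo ketone with an open chain. C4 is the carbonyl carbon, bonded to its oxygen, to C1 and to C7. C1 carries one hydrogen and the diazo group, in which N5 bears the positive formal charge and N6 the negative one. C7 is a methylene carbon, and its other neighbour is a carbon with two methoxy groups and one hydrogen.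

What are the products? They are the ketene `COC(CC=C=O)OC` and dinitrogen, `N#N`.

What changes at the reacting atoms? C1-N5 breaks, and N5 leaves with N6 as dinitrogen; N5-N6 is double in the reactant and triple in the product. C7 passes from C4 to C1: C7-C4 breaks and C7-C1 forms. C4-C1 rises to a double bond. In the ketene, C4 has C1 and the oxygen as its two neighbours, and C1 carries C7 and one hydrogen.

The level is B3LYP-D3(BJ)/def2-SVP throughout, and the kind of energy is electronic; a barrier is counted from the reactant at its lowest located minimum; the structures are the gas-phase ones throughout, and a solvent model is laid on them in single-point calculations.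

This step has a barrier of 42.7 kcal/mol in a conductor-like polarizable continuum model of acetonitrile and one of 43.1 kcal/mol in the SMD (solvation model based on density) continuum model of acetonitrile: the change of model shifts the barrier by +0.4 kcal/mol.

Looking at all 110 counted steps of this class, the barrier shifts by a median of +0.6 kcal/mol, in eight of ten steps by +0.3 kcal/mol to +0.8 kcal/mol; this step is one of the counted; it lies within that span.

As for a further step of this class, the class's rule gives that step's barrier in the SMD model of acetonitrile as the one in the conductor-like model of acetonitrile plus 0.6 kcal/mol, plus or minus 0.3 kcal/mol, the span's greatest distance from the median; the margin is on the shift alone, not on how true either model is.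

Taking this step as the case, 42.7 kcal/mol plus 0.6 kcal/mol is 43.3 kcal/mol; computed in the SMD model of acetonitrile, the barrier is 43.1 kcal/mol, and that leaves 0.2 kcal/mol, inside the margin; without the 0.6 kcal/mol of the rule the gap is 0.4 kcal/mol. On the same geometries the more reliable ωB97M-V/def2-TZVP puts this step's gas-phase barrier 11.1 kcal/mol lower than B3LYP-D3(BJ)/def2-SVP does.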